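`CO[C:8](=[O:2])[N-:7][N+:1]#[C:9]c1cc(F)cc(F)c1`

C9-O2 is the one bond to make in `CO[C:8](=[O:2])[N-:7][N+:1]#[C:9]c1cc(F)cc(F)c1>>CO[c:8]1[o:2][c:9](-c2cc(F)cc(F)c2)[n:1][n:7]1`, and no bond has to break outright. As drawn, from left to right, this step is a ring closure of an N-acyl nitrile imine to a 1,3,4-oxadiazole. The ring closes through the carbonyl oxygen of the alkoxycarbonyl group on nitrogen, not through that group's alkoxy oxygen.

On the left stands an open chain with a methoxycarbonyl group at one end and a difluorophenyl ring at the other. Reading along it, the methoxy group and O2 both sit on C8, C8 is bonded to N7, N7 to N1, and N1 to C9. C9 carries the phenyl ring, whose two fluorines are meta to C9. The formal charges are minus on N7 and plus on N1, and N7 bears no hydrogen. C9 has two neighbours here, N1 and a ring carbon. O2 is the doubly bonded oxygen of C8, with a bond to nothing else.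

On the right stands the oxadiazole, a neutral five-membered ring with two substituents. Its ring atoms, in order, are O2, C8, N7, N1 and C9. The new bond C9-O2 closes the ring, which leaves O2 between C8 and C9 and gives C9 three neighbours. Written with localised bonds, the ring shows three further differences from the left side: C8-O2 drops to a single bond, N7-C8 rises to a double bond, and C9-N1, drawn triple on the left, is a double bond on the right. The formal charges on N7 and N1 are gone. C8 bears the methoxy group and C9 the difluorophenyl ring.

Both levels are run on one set of geometries, from B3LYP-D3(BJ)/def2-SVP; reaction energies are differences between the reactant and the product, each at its lowest located minimum; the energies are electronic, in the gas phase. For this step the calculation gives a reaction energy of -23.2 kcal/mol at B3LYP-D3(BJ)/def2-SVP and of -21.9 kcal/mol at B3LYP-D3(BJ)/def2-TZVP: a shift of +1.3 kcal/mol. Among the 134 steps counted for this class, shifts run from +0.1 kcal/mol to +1.4 kcal/mol in eight cases of ten, with a median of +0.9 kcal/mol; this step is among those counted and lies inside that span. Given a further step of the class, its reaction energy at B3LYP-D3(BJ)/def2-SVP plus 0.9 kcal/mol stands for the one at B3LYP-D3(BJ)/def2-TZVP, usually to within 0.8 kcal/mol, that span's farthest reach from its median; such a margin covers the move from one level to the other and says nothing of the error left at the second; in this class the margin exceeds half of the median shift (0.8 kcal/mol against 0.9 kcal/mol): eight of ten counted steps shift the same way, by anything from +0.1 kcal/mol to +1.4 kcal/mol, so the rule gives the direction rather than the size. Applied to this step, the rule turns -23.2 kcal/mol into -22.3 kcal/mol (plus 0.9 kcal/mol); the calculation at B3LYP-D3(BJ)/def2-TZVP has -21.9 kcal/mol, 0.4 kcal/mol away, inside the margin; the rule aside, 1.3 kcal/mol separates the value at B3LYP-D3(BJ)/def2-SVP from the value at B3LYP-D3(BJ)/def2-TZVP.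

How often such an estimate holds was counted on some computed cases of the class; for further cases it may hold less often.

This step's reaction energy is better taken from ωB97M-V/def2-TZVP, which on the same geometries gives -32.2 kcal/mol.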